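Start with the groups on the reacting atoms in `C1CC[S:6]C1.C1CC1[C:2](=[O:8])[O:7][OH:1]>>C1CC[S:6](=[O:1])C1.C1CC1[C:2]([OH:8])=[O:7]`. The step drawn here, read from left to right, is an oxidation of a sulfide or thiophene at sulfur by a peracid.

The sulfide `C1CC[S:6]C1` is a saturated five-membered ring of four carbons and one sulfur. Its sulfur, S6, carries two methylene carbons, and each of those carbons bears two hydrogens. As drawn, S6 has no oxygen on it and no formal charge. The peracid `[O:8]=[C:2]([O:7][OH:1])C1CC1` is a three-membered carbon ring with the peracid group on one of its carbons. That ring carbon bears one hydrogen and two ring neighbours, and its fourth bond goes to the carbonyl carbon C2. C2 has a double bond to O8 and a single bond to O7. O7 is joined by a single bond to O1, and O1 carries the hydrogen H1. The chain of reacting atoms runs from C2 through O7 and O1 to H1, with O8 on C2 as a side arm.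

Two bonds form and two break, and a further two change order. S6-O1 forms and O1-O7 breaks, which hands O1 from the peracid to the sulfur. O1-H1 breaks and H1-O8 forms, which hands H1 from one oxygen to another. O7-C2 rises to a double bond and C2-O8 drops to a single bond. The products are the sulfoxide `[O:1]=[S:6]1CCCC1`, with O1 on S6, and the carboxylic acid `[O:7]=[C:2]([OH:8])C1CC1`, whose hydroxyl oxygen is O8.

Both barriers are electronic energies in the gas phase, counted from the separated molecules, on geometries from B3LYP-D3(BJ)/def2-SVP. From B3LYP-D3(BJ)/def2-SVP to ωB97M-V/def2-TZVP this step's barrier goes from 2.5 kcal/mol to 14.4 kcal/mol: by +11.9 kcal/mol. Of its class 69 steps are computed alike: for them that move has a median of +10.8 kcal/mol, and eight of ten lie between +9.8 kcal/mol and +12.3 kcal/mol: this step lies inside that span. The barrier at B3LYP-D3(BJ)/def2-SVP with the class's median added came within 1.5 kcal/mol of the barrier at ωB97M-V/def2-TZVP in eight of ten or more of these steps: allow for as much on a next step of the class. For this step too the sum came within the allowance: 13.3 kcal/mol, 1.1 kcal/mol from its barrier at ωB97M-V/def2-TZVP; without the median added the miss is 11.9 kcal/mol; this step is one of the 69 steps counted.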